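`CCC/[C:2](C)=[S+:6]/[O-:7].CC(C)[C:5]#[CH:8]>>CCC[C@@:2]1(C)[S:6][O:7][CH:8]=[C:5]1C(C)C`

`CCC/[C:2](C)=[S+:6]/[O-:7].COC(=O)C[C:5]#[CH:8]>>CCC[C@:2]1(C)[S:6][O:7][CH:8]=[C:5]1CC(=O)OC`

As drawn, from left to right, either reaction is a 1,3-dipolar cycloaddition of a sulfine (a thiocarbonyl oxide) to an alkyne.

The isopropyl member and the (methoxycarbonyl)methyl member share one sulfine, whose sulfur S6 carries a formal positive charge, is double-bonded to C2 and is single-bonded to O7, which carries a formal negative charge. C2 bears a propyl group and a methyl group. The partner in each member is a terminal alkyne, with the triple bond C5-C8 and a hydrogen on C8. In both reactions two new bonds form in the same step: C2-C5 joins the sulfine carbon to the substituted alkyne carbon, and O7-C8 joins the sulfine oxygen to the terminal alkyne carbon. No bond breaks as drawn. C2-S6 drops to a single bond, and C5-C8 stands as a double bond in the product. The drawn product carries no formal charge on S6 or O7. The one group that is changed sits on C5, an atom that gains a bond: an isopropyl group in the isopropyl member, and in the (methoxycarbonyl)methyl member a methylene carbon that carries the methyl ester. Each product is a ring of five atoms, C2, S6, O7, C8 and C5, in which C2 carries the propyl and methyl groups and C8 keeps its hydrogen.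

The level B3LYP-D3(BJ)/def2-SVP and the gas phase hold for every barrier here; both kinds of energy are asked on one set of geometries, optimised at B3LYP-D3(BJ)/def2-SVP, with the harmonic frequencies from there; a barrier means, for both members, the height above the separated molecules; gaps of 1.0 kcal/mol or less are left uncalled; a free energy here means 298.15 K and an ideal gas at 1 atm for every molecule; at the saddle point the two molecules move as one: of two molecules' translation and rotation only one molecule's is left, and the free energy counts that loss where the electronic energy does not. For the isopropyl member the barrier in electronic energy is 15.9 kcal/mol, for the (methoxycarbonyl)methyl member it is 14.6 kcal/mol; the gap is 1.3 kcal/mol, and the lower barrier is the (methoxycarbonyl)methyl member's. The isopropyl member's barrier stands at 30.8 kcal/mol and the (methoxycarbonyl)methyl member's at 29.8 kcal/mol in free energy; with 1.0 kcal/mol between the two, the barriers are too close to call. Going from electronic energy to free energy, the barrier of the isopropyl member moves by +14.9 kcal/mol, that of the (methoxycarbonyl)methyl member by +15.2 kcal/mol; the gap, the (methoxycarbonyl)methyl member's barrier less the isopropyl member's, goes from -1.3 kcal/mol to -1.0 kcal/mol: a move of 0.3 kcal/mol. For the 562 pairs counted in this class, which 457 reactions make up, 13.5 kcal/mol is the median size of a barrier's move and 0.4 kcal/mol that of a gap's; eight of ten gaps move by 0.7 kcal/mol or less; 276 of the pairs have a gap that is called in electronic energy: in free energy the order is kept in 221 of these, turned round in none and too close to call in 55; this pair is among those counted. With a further pair of the class in view, the gap in electronic energy stands for the gap in free energy, give or take 0.7 kcal/mol in eight cases of ten; against a gap's 0.4 kcal/mol, a barrier's own median move is 13.5 kcal/mol: twice as much or more; what is counted is how the change of the kind of energy carries through a pair, not the error of the harmonic treatment. For this pair the gap's move is 0.3 kcal/mol: within the 0.7 kcal/mol of eight in ten; the (methoxycarbonyl)methyl member has the lower barrier in electronic energy; in free energy the two are too close to call.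

How often such an estimate holds was counted on some computed cases of the class; for further cases it may hold less often.

The def2-SVP basis is too small for the bonds of oxidised sulfur. The electronic barriers are better taken from ωB97M-V/def2-TZVP, which on the same geometries gives 26.1 kcal/mol for the isopropyl member and 25.5 kcal/mol for the (methoxycarbonyl)methyl member.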